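`Cl/[CH:6]=[CH:8]/[CH:7]=[CH2:3].Fc1ccc(C[CH:1]=[O:2])cc1`

Let us look at the two partners on the board. In the diene, C6 carries a chlorine and the far end, C3, is a bare methylene end. In the aldehyde, C1 is the carbonyl carbon, bonded to O2 and to a methylene group that leads on to a fluorinated benzene ring. Written out with labels, the reaction is `Cl/[CH:6]=[CH:8]/[CH:7]=[CH2:3].Fc1ccc(C[CH:1]=[O:2])cc1>>Fc1ccc(C[C@@H:1]2[CH2:3][CH:7]=[CH:8][C@H:6](Cl)[O:2]2)cc1`.

The step drawn here, read from left to right, is a hetero-Diels-Alder reaction of a diene with a heterodienophile.

Two bonds form, C3-C1 and C6-O2. C1-O2 drops to a single bond, as do C3-C7 and C8-C6, and C7-C8 rises to a double bond.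

The forecaster reasoned that an unactivated aliphatic aldehyde is a poor partner here, with the fluorinated benzyl group too remote to help. It thought the chlorine left the diene neither especially rich nor poor in electrons. One would expect a barrier above that of an all-carbon cycloaddition with an activated alkene. The forecaster argued that carbonyl pi bonds are strong. It expected a smaller driving force than in an all-carbon cycloaddition. It also expected some help from the oxygen lone pairs beside the carbon that bears the chlorine. The step should still run downhill.

How high is the climb? Unless something else is named, an energy here is an electronic energy at ωB97M-V/def2-TZVP on geometries from B3LYP-D3(BJ)/def2-SVP in the gas phase and a barrier is counted from the separated molecules. The calculation finds a barrier that comes to 22.5 kcal/mol in electronic energy above the separated molecules at ωB97M-V/def2-TZVP//B3LYP-D3(BJ)/def2-SVP in the gas phase. The blind forecast of 32.0 kcal/mol for the barrier in electronic energy above the separated molecules at ωB97M-V/def2-TZVP//B3LYP-D3(BJ)/def2-SVP in the gas phase lies 9.5 kcal/mol over the calculated value.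

Now we stay at this saddle point and walk through the kinds of energy. Zero-point energy is the vibrational energy that a molecule keeps even at absolute zero. With it in place we have a barrier that comes to 24.8 kcal/mol in electronic energy with zero-point energy above the separated molecules at ωB97M-V/def2-TZVP//B3LYP-D3(BJ)/def2-SVP in the gas phase. Enthalpy is the next stop, with a barrier that comes to 23.6 kcal/mol in enthalpy above the separated molecules at ωB97M-V/def2-TZVP//B3LYP-D3(BJ)/def2-SVP in the gas phase. Moving on to free energy, we write down a barrier that comes to 39.5 kcal/mol in free energy (harmonic, 1 atm) above the separated molecules at ωB97M-V/def2-TZVP//B3LYP-D3(BJ)/def2-SVP in the gas phase. The standard state is the next choice, and there we reach a barrier that comes to 37.6 kcal/mol in free energy (harmonic, 1 M) above the separated molecules at ωB97M-V/def2-TZVP//B3LYP-D3(BJ)/def2-SVP in the gas phase. The treatment of the low modes leaves us with a barrier that comes to 37.9 kcal/mol in free energy (low modes after Grimme, 1 M) above the separated molecules at ωB97M-V/def2-TZVP//B3LYP-D3(BJ)/def2-SVP in the gas phase.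

Now we keep the same geometries and vary the level. On the geometries optimised at B3LYP-D3(BJ)/def2-SVP, the saddle point's and those of the minima on both sides, the barrier in electronic energy above the separated molecules in the gas phase comes to 15.6 kcal/mol at B3LYP-D3(BJ)/def2-SVP, 20.8 kcal/mol at B3LYP-D3(BJ)/def2-TZVP, 13.7 kcal/mol at PBE0-D3(BJ)/def2-SVP, 23.8 kcal/mol at ωB97X-D/def2-TZVP and 22.5 kcal/mol at ωB97M-V/def2-TZVP.

Acetonitrile is the continuum solvent on our board, and the barrier, counted from the separated molecules, rises by 1.8 kcal/mol on the way from the gas phase into the SMD (solvation model based on density) continuum model of acetonitrile, at B3LYP-D3(BJ)/def2-SVP, in electronic energy.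

Where does the step lead? The path has a reaction energy of -23.1 kcal/mol in electronic energy between the minima at the two ends of the path at ωB97M-V/def2-TZVP//B3LYP-D3(BJ)/def2-SVP in the gas phase. On the energy of reaction, the blind forecast of -19.0 kcal/mol for the reaction energy in electronic energy between the separate, relaxed molecules of the two sides at ωB97M-V/def2-TZVP//B3LYP-D3(BJ)/def2-SVP in the gas phase lies 12.2 kcal/mol over the calculated value.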